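`[CH2:7]=[S+:1][O-:9].COC(=O)[C:6]#[C:3]c1ccccc1`

Notes to self on the sulfine step. The ring of atoms in which the bonds change runs C7, S1, O9, C3, C6 and back to C7, five reacting atoms at the saddle point of this reaction: `[CH2:7]=[S+:1][O-:9].COC(=O)[C:6]#[C:3]c1ccccc1>>COC(=O)[C:6]1=[C:3](c2ccccc2)[O:9][S:1][CH2:7]1`.

As drawn, from left to right, this step is a 1,3-dipolar cycloaddition of a sulfine (a thiocarbonyl oxide) to an alkyne.

The three-atom component is `[CH2:7]=[S+:1][O-:9]`. C7 is a methylene end, carrying two hydrogens, and it is double-bonded to S1. S1 has the formal positive charge. O9 is bonded to S1 alone and has the formal negative charge. So the chain has a carbon at one end, an oxygen at the other and a sulfur in the middle, and S1 bears no substituent.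

The other component is `COC(=O)[C:6]#[C:3]c1ccccc1`. Its triple bond joins C6 and C3. C6 carries a methyl ester group, attached through the carbonyl carbon. C3 carries a phenyl ring, attached directly. Neither alkyne carbon has a hydrogen, so each has exactly one substituent, and the two substituents differ.

Which end of the chain meets which alkyne carbon? The drawn product settles that: `COC(=O)[C:6]1=[C:3](c2ccccc2)[O:9][S:1][CH2:7]1`. The methylene carbon C7 is bonded to the ester-bearing carbon C6, and the oxygen O9 is bonded to the phenyl-bearing carbon C3. So C7-C6 forms and O9-C3 forms, two new bonds, one at each end of the chain. C7-S1 drops to a single bond. C6-C3 drops to a double bond. S1-O9 is drawn as a single bond on both sides of the arrow. No atom leaves: everything in the two components is in the one product, and the formal charges on S1 and O9 are gone from the drawing.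

The product is a five-membered ring of three carbons, one oxygen and one sulfur. Going round it: C6, C3, O9, S1, C7. The double bond between C6 and C3 lies inside the ring, with the ester group on C6 and the phenyl ring on C3. C7 is a ring methylene between C6 and S1, and O9 stands between C3 and S1, so sulfur and oxygen remain neighbours.

At B3LYP-D3(BJ)/def2-SVP in the gas phase: electronic energies, counted from the complex of the two partners; a bond's progress is the share made of its change in Wiberg bond order between the path's two ends. 17.4 kcal/mol is the barrier, -60.9 kcal/mol the reaction energy. The saddle point in numbers: C7-C6 2.19 Å (bond order 0.33) and O9-C3 2.41 Å (bond order 0.21). The 405 steps of its class, computed alike, have a median of 30% for how far the two forming bonds have come at the saddle point, and eight of ten lie between 28% and 31%; here it is 26% on the mean: this step lies under the lower end of that span. Up to a reaction energy of -57.5 kcal/mol, their median, these steps make up the more downhill half, with saddle points at a median of 29%; the other half at 30%: in this class the two halves do not part clearly; this step is of the more downhill half. Over 87 classes computed alike the classes' saddle points lie at a median of 27% in the most downhill third of the classes, by their median reaction energies (-107.9 kcal/mol to -31.5 kcal/mol), of 39% in the middle third and of 51% in the third at the uphill end (-9.5 kcal/mol to +39.7 kcal/mol); this step's class, at -57.5 kcal/mol, stands in the first third; for related steps textbooks know this direction, the more downhill the earlier the saddle point, as the Hammond postulate. Oxidised sulfur needs a larger basis than def2-SVP. With the geometries unchanged, a better level, ωB97M-V/def2-TZVP, gives this step a barrier of 24.2 kcal/mol and a reaction energy of -51.7 kcal/mol. At ωB97M-V/def2-TZVP the median reaction energy for this step's class would be about -50 kcal/mol in place of -57.5 kcal/mol.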